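`O=[C:7]([N:4]=[N+:1]=[N-:6])[CH2:8]COc1ccccc1>>[N:6]#[N:1].O=[C:7]=[N:4][CH2:8]COc1ccccc1` and `O=[C:7]([N:4]=[N+:1]=[N-:6])[CH2:8]CC(F)F>>[N:6]#[N:1].O=[C:7]=[N:4][CH2:8]CC(F)F`.

The pair shown is made of two reactions of a single class: from left to right as drawn, a Curtius rearrangement each time.

One group is swapped between the two structures: the first reaction drawn, the phenoxy member, has a phenoxy group at the end of its chain, and the second, the difluoromethyl member, has a difluoromethyl group there.

Left-hand side, each member: a single molecule, an acyl azide, in which the carbonyl carbon C7 is bonded to C8 and to the azide chain N4, N1, N6. Right-hand side, each member: two molecules. One is molecular nitrogen, made of N6 and N1. The other is an isocyanate, with C7 bonded to its oxygen and to N4, and N4 bonded to C8.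

The bond changes are the same for both members. New on the right-hand side is C8-N4. Gone are C8-C7 and N4-N1. C7-N4 rises to a double bond, and N1-N6, drawn double on the left, is drawn triple on the right.

Neither group sits on one of these atoms or next to one. On both sides of each reaction, the group is bonded to a methylene carbon, and that methylene carbon is bonded to C8, which places the group further off.

The four numbers rest on the structures optimised in the gas phase; lower means further towards the negative; at 1.0 kcal/mol or less apart, two reaction energies are too close to call; neither the kind of energy nor the level changes: each number is an electronic reaction energy at B3LYP-D3(BJ)/def2-SVP; for both members the reaction energy is taken between the separate, relaxed molecules of the two sides, right-hand side less left-hand side.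

In the gas phase the phenoxy member shows a reaction energy of -45.3 kcal/mol, the difluoromethyl member one of -42.1 kcal/mol; the phenoxy member's reaction energy is the lower of the two, by 3.2 kcal/mol.

In a conductor-like polarizable continuum model of acetonitrile, -44.3 kcal/mol is computed as the reaction energy of the phenoxy member, -41.8 kcal/mol as that of the difluoromethyl member; the phenoxy member's reaction energy is the lower of the two, by 2.5 kcal/mol.

The difference, the difluoromethyl member's reaction energy less the phenoxy member's, is itself a reaction energy: that of a formal exchange, the difluoromethyl member's reaction run forwards and the phenoxy member's run backwards.

From the gas phase to the conductor-like model of acetonitrile, +1.0 kcal/mol is the shift of the phenoxy member's reaction energy and +0.3 kcal/mol that of the difluoromethyl member's; the difference between the two changes by 0.7 kcal/mol, from +3.2 kcal/mol to +2.5 kcal/mol.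

From 203 reactions of this class 297 pairs were formed and counted: by size, reaction energies shift by 0.6 kcal/mol in the median and differences change by 0.4 kcal/mol; eight in ten differences change by no more than 0.9 kcal/mol; 148 pairs can be ranked in the gas phase, and in the conductor-like model of acetonitrile the ranking is unchanged in 124, reversed in none and lost, as too close, in 24; this pair was itself counted.

For one more pair from the class, estimate the difference in the conductor-like model of acetonitrile by the one in the gas phase; eight times out of ten the two lie within 0.9 kcal/mol; of the 148 ranked pairs the ranking survives in 124; the 0.4 kcal/mol of a difference compares with 0.6 kcal/mol for a reaction energy on its own: larger, though not double; the counts compare one setting with the other and give no verdict on the continuum model.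

The rule, applied to this pair, misses by 0.7 kcal/mol, within the 0.9 kcal/mol allowed; in the gas phase as in the conductor-like model of acetonitrile, the lower reaction energy belongs to the phenoxy member.

How often such an estimate holds was counted on some computed cases of the class; for further cases it may hold less often.

B3LYP-D3(BJ)/def2-SVP puts the gas-phase reaction energies too high: on the same geometries ωB97M-V/def2-TZVP gives -54.4 kcal/mol for the phenoxy member and -51.2 kcal/mol for the difluoromethyl member.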